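Six atoms make up the ring in which the bonds change, and they can be read off the reaction as drawn, `FC(F)(F)[C:9]([CH:8]=[CH2:3])=[CH2:7].C/[N:5]=[CH:1]/c1ccncc1>>C[N:5]1[CH2:7][C:9](C(F)(F)F)=[CH:8][CH2:3][C@@H:1]1c1ccncc1`: C1, N5, C7, C9, C8 and C3. Two bonds form, C3-C1 and C7-N5. C8-C9 rises to a double bond. C3-C8 drops to a single bond, C9-C7 drops to a single bond, and C1-N5 drops to a single bond. The trifluoromethyl group stays on C9, the pyridine ring stays on C1, and the methyl group stays on N5. The transition state here is exo. As drawn, from left to right, this step is a hetero-Diels-Alder reaction of a diene with a heterodienophile.

There is one saddle point, so what is open is how to quote it. How high is the barrier? In which kind of energy? Counted from where?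

The convention for these notes: unless the sentence names something else, read every energy as electronic energy at ωB97M-V/def2-TZVP on geometries from B3LYP-D3(BJ)/def2-SVP in the gas phase and every barrier as measured from the separated molecules. Start from the bare electronic energy, where the step has a 17.3 kcal/mol barrier at ωB97M-V/def2-TZVP//B3LYP-D3(BJ)/def2-SVP in the gas phase, in electronic energy, above the separated molecules. Adding zero-point energy, the step shows a 19.0 kcal/mol barrier at ωB97M-V/def2-TZVP//B3LYP-D3(BJ)/def2-SVP in the gas phase, in electronic energy with zero-point energy, above the separated molecules.

The enthalpy of activation is the enthalpy difference between the saddle point and the starting molecules: electronic energy plus zero-point energy, thermal energy and the pressure-volume term. For this step that means an 18.4 kcal/mol barrier at ωB97M-V/def2-TZVP//B3LYP-D3(BJ)/def2-SVP in the gas phase, in enthalpy, above the separated molecules.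

Free energy comes next, and here the step has a 32.5 kcal/mol barrier at ωB97M-V/def2-TZVP//B3LYP-D3(BJ)/def2-SVP in the gas phase, in free energy (harmonic, 1 atm), above the separated molecules. Treating the low modes after Grimme, the same saddle point shows a 33.5 kcal/mol barrier at ωB97M-V/def2-TZVP//B3LYP-D3(BJ)/def2-SVP in the gas phase, in free energy (low modes after Grimme, 1 atm), above the separated molecules. Switching the standard state, the harmonic treatment gives a 30.6 kcal/mol barrier at ωB97M-V/def2-TZVP//B3LYP-D3(BJ)/def2-SVP in the gas phase, in free energy (harmonic, 1 M), above the separated molecules. With that same standard state, the Grimme treatment gives a 31.6 kcal/mol barrier at ωB97M-V/def2-TZVP//B3LYP-D3(BJ)/def2-SVP in the gas phase, in free energy (low modes after Grimme, 1 M), above the separated molecules.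

Up to here every count began at the separated molecules. The two partners also form a complex, and that minimum at the reactant end of the path is a starting point of its own. Counted from it, the step has a 21.3 kcal/mol barrier at ωB97M-V/def2-TZVP//B3LYP-D3(BJ)/def2-SVP in the gas phase, in electronic energy, above the complex of the two partners. The free energy from that same complex comes out as a 26.3 kcal/mol barrier at ωB97M-V/def2-TZVP//B3LYP-D3(BJ)/def2-SVP in the gas phase, in free energy (harmonic, 1 atm), above the complex of the two partners.

How far apart do the two zeros lie? Counted from the complex of the two partners the barrier in electronic energy at B3LYP-D3(BJ)/def2-SVP in the gas phase is 5.8 kcal/mol higher than counted from the separated molecules. The depth of the complex is no sharp number here: in a double-zeta basis close partners borrow each other's basis functions, and that lowers both the complex and the transition state by a few kcal/mol against the separated molecules.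

Now to where the step leads, the ring closed in the product. The path ends with a reaction energy of -26.8 kcal/mol at ωB97M-V/def2-TZVP//B3LYP-D3(BJ)/def2-SVP in the gas phase, in electronic energy, between the minima at the two ends of the path. Beside it stands a reaction energy of -24.3 kcal/mol at B3LYP-D3(BJ)/def2-SVP in the gas phase, in electronic energy, between the minima at the two ends of the path.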